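Here is the step we take apart today, and you read it from the structures: `Clc1ccc([N:4]=[N+:1]=[N-:5])cc1.CC[C:9]#[CH:8]>>CC[c:9]1[n:5][n:1][n:4](-c2ccc(Cl)cc2)[cH:8]1`. Which bonds have to be made? Two: N4-C8 forms and N5-C9 forms. And which have to be broken? None is drawn as broken outright. Look at what the atoms carry. N4 bears the chlorophenyl ring, N1 stands in the middle of the azide chain, and N5 is its open end. On the alkyne, C8 bears the hydrogen and C9 bears the ethyl group. In the product, N4, N1, N5, C9 and C8 make up a five-membered ring. As drawn, from left to right, this step is a 1,3-dipolar cycloaddition of an azide to an alkyne.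

The saddle point and the minima on both sides were optimised at B3LYP-D3(BJ)/def2-SVP, and every other level you meet today is a single point on those geometries. What do you want to know? How high is the barrier, what is the reaction energy, and how far does each number differ from level to level? Energies are given in electronic energy at B3LYP-D3(BJ)/def2-SVP in the gas phase and a barrier is counted from the separated molecules, unless something else is named.

At the geometry's own level, the calculation has a barrier that comes to 14.4 kcal/mol in electronic energy above the separated molecules at B3LYP-D3(BJ)/def2-SVP in the gas phase. Beside it stands a -70.8 kcal/mol reaction energy in electronic energy between the separate, relaxed molecules of the two sides at B3LYP-D3(BJ)/def2-SVP in the gas phase.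

Now take B3LYP/def2-SVP. What do you find there? You find a barrier that comes to 19.6 kcal/mol in electronic energy above the separated molecules at B3LYP/def2-SVP//B3LYP-D3(BJ)/def2-SVP in the gas phase. The two sides of the reaction are separated by a -65.2 kcal/mol reaction energy in electronic energy between the separate, relaxed molecules of the two sides at B3LYP/def2-SVP//B3LYP-D3(BJ)/def2-SVP in the gas phase. At B3LYP-D3(BJ)/def2-SVP, in electronic energy, the D3(BJ) dispersion term lowers the barrier, counted from the separated molecules, by 5.2 kcal/mol.

Next comes PBE0-D3(BJ)/def2-TZVP, again as a single point. For the saddle point, you get a barrier that comes to 17.1 kcal/mol in electronic energy above the separated molecules at PBE0-D3(BJ)/def2-TZVP//B3LYP-D3(BJ)/def2-SVP in the gas phase. The computed balance of the two sides is a -74.1 kcal/mol reaction energy in electronic energy between the separate, relaxed molecules of the two sides at PBE0-D3(BJ)/def2-TZVP//B3LYP-D3(BJ)/def2-SVP in the gas phase. Set against B3LYP-D3(BJ)/def2-SVP, PBE0-D3(BJ)/def2-TZVP//B3LYP-D3(BJ)/def2-SVP raises the barrier, counted from the separated molecules, by 2.7 kcal/mol; both barriers are in electronic energy in the gas phase.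

Two levels remain, and you take them one basis set after the other. Start with ωB97X-D/def2-SVP and note a barrier that comes to 18.7 kcal/mol in electronic energy above the separated molecules at ωB97X-D/def2-SVP//B3LYP-D3(BJ)/def2-SVP in the gas phase. You also note a -77.5 kcal/mol reaction energy in electronic energy between the separate, relaxed molecules of the two sides at ωB97X-D/def2-SVP//B3LYP-D3(BJ)/def2-SVP in the gas phase. Set against B3LYP-D3(BJ)/def2-SVP, ωB97X-D/def2-SVP//B3LYP-D3(BJ)/def2-SVP raises the barrier, counted from the separated molecules, by 4.3 kcal/mol; both barriers are in electronic energy in the gas phase.

And the last one, ωB97X-D/def2-TZVP? The calculation has a barrier that comes to 22.1 kcal/mol in electronic energy above the separated molecules at ωB97X-D/def2-TZVP//B3LYP-D3(BJ)/def2-SVP in the gas phase. With it goes a -70.2 kcal/mol reaction energy in electronic energy between the separate, relaxed molecules of the two sides at ωB97X-D/def2-TZVP//B3LYP-D3(BJ)/def2-SVP in the gas phase. Set against B3LYP-D3(BJ)/def2-SVP, ωB97X-D/def2-TZVP//B3LYP-D3(BJ)/def2-SVP raises the barrier, counted from the separated molecules, by 7.7 kcal/mol; both barriers are in electronic energy in the gas phase.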